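The fluorinated oxindole stays the same on both sides of this step, with its lactam, its aryl fluoride and its tertiary alcohol untouched, and the metal keeps its ring ligand and its chelate. The action lies at the methyl ketone on the side chain of that alcohol carbon, and at the iridium hydride catalyst beside it: `C[C:1](C[C@@]1(O)C(=O)Nc2ccc(F)cc21)=[O:6].[IrH+:7]<-1<-2<-3<-4<-5(<-[c-]6([c]1([c]4([c]3([c]62C)C)C)C)C)[N:2](CC[NH2:3]5)S(=O)(=O)C>>C[C@@H:1](C[C@@]1(O)C(=O)Nc2ccc(F)cc21)[OH:6].[Ir+:7]<-1<-2<-3<-45(<-[c]6(C)[c-]4([c]1(C)[c]3([c]62C)C)C)[N:2](CC[NH:3]5)S(=O)(=O)C`.

Both energies and geometries were obtained with the neural network potential OrbMol v2. Read the starting side first. The ligands of Ir7 at the start include pentamethylcyclopentadienyl and a mesylated ethylenediamine. The sulfonyl group sits on N2, N3 is an amine nitrogen carrying H3 and a further hydrogen, and H7 sits directly on Ir7. The ketone carbon C1 carries a methyl group and the methylene leading to the oxindole, and O6 is its carbonyl oxygen.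

As drawn, the step is a transfer of two hydrogens, one from iridium and one from nitrogen, to a carbonyl group. As drawn, C1-H7 and O6-H3 form while Ir7-H7 and N3-H3 break. On the product side, C1 is a new stereocentre bearing a hydroxyl group, and N3 still keeps a hydrogen.

The drawing leaves some things open. Is the complex charged? Do the partners part company along the way? Do the hydrogens travel in step, or does one run ahead? What does the journey cost?

The charges drawn on the metal and on its ring cancel, and the complex is neutral. The two drawn molecules make up a single complex at the start and at the end.

Follow the hydride first. Ir7-H7 is 1.59 Å at the outset and 1.89 Å at the top, and at the top C1-H7 is 1.25 Å, at the finish 1.10 Å. Now follow the proton. At the outset N3-H3 is 1.02 Å, at the top 1.19 Å, and at the finish O6-H3 measures 0.98 Å. The hydride still bridges metal and carbon at the transition state, nearer to carbon, while the proton is on the move. The saddle-point length of O6-H3 is left out, as the method fixes it less well.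

The ketone responds as well: O6-C1 moves from 1.22 Å at the outset to 1.33 Å at the top and to 1.42 Å at the finish. On the chelate, Ir7-N3 passes from 2.14 Å through 2.09 Å at the top to 1.97 Å, and Ir7-N2 moves from 2.13 Å through 2.09 Å at the top to 2.02 Å. For the line of each transfer, the angle Ir7-H7-C1 is 152° at the top, and the angle N3-H3-O6 is 165° at the top.

Turn to the energies. OrbMol v2 imitates ωB97M-V/def2-TZVPD, and a small network taught at this level on similar steps corrected its electronic energies. Zero-point energy is missing from the electronic energies, and a hydrogen moves in this step. The zero is the starting form, in gas-phase electronic energy. The way up takes a 27.0 kcal/mol barrier. One arrangement and conformer of the partners was followed, and a lower one may exist. Counted from the start, the final form is 9.6 kcal/mol higher. That leaves a barrier that comes to 17.4 kcal/mol for the way back.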